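Look at the step as drawn, `FC(F)(F)[C:9](=[CH2:1])[CH-:6][N+:3]#[C:4]c1ccccc1>>FC(F)(F)[C:9]1=[CH:6][N:3]=[C:4](c2ccccc2)[CH2:1]1`, and start with the groups. C4 carries a phenyl group and is tied to N3 by a bond drawn triple. C1 is a bare methylene end, doubly bonded to C9. C9 carries the trifluoromethyl group and links C1 to C6. C6 holds one hydrogen and the formal negative charge, and its neighbour N3 holds the formal positive charge. What must change? One new bond is drawn: C4-C1 forms, and the chain C1, C9, C6, N3, C4 closes to a ring of five atoms. In the same step C9-C1 drops to a single bond, C6-C9 rises to a double bond, and C4-N3 is drawn double on the right. The step drawn here, read from left to right, is a 1,5-electrocyclisation of a C-vinyl nitrile ylide.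

The saddle point of this closure and the minima on both sides were optimised at B3LYP-D3(BJ)/def2-SVP, and every other level you meet here is a single point on those geometries. Two questions are open. How high does the saddle point stand above the open-chain reactant? And how far does that number differ from level to level? Here the level is B3LYP-D3(BJ)/def2-SVP in the gas phase, energies are told in electronic energy and a barrier is measured from the reactant at its lowest located minimum, save where something else is named.

Take the shifts before the barriers, each one counted from the level of the optimisation. What happens when only the basis set changes? With B3LYP-D3(BJ)/def2-SVP as the reference, B3LYP-D3(BJ)/def2-TZVP//B3LYP-D3(BJ)/def2-SVP gives a barrier, counted from the reactant at its lowest located minimum, that is 1.7 kcal/mol lower, in electronic energy in the gas phase. Now both parts of the name change. With B3LYP-D3(BJ)/def2-SVP as the reference, M06-2X/def2-TZVP//B3LYP-D3(BJ)/def2-SVP moves the barrier, counted from the reactant at its lowest located minimum, by no more than 0.5 kcal/mol, in electronic energy in the gas phase: the two values count as about the same. What if the basis set stays as in the optimisation and only the functional changes? With B3LYP-D3(BJ)/def2-SVP as the reference, PBE0-D3(BJ)/def2-SVP//B3LYP-D3(BJ)/def2-SVP moves the barrier, counted from the reactant at its lowest located minimum, by no more than 0.9 kcal/mol, in electronic energy in the gas phase: the two values count as about the same. And one more of that kind? With B3LYP-D3(BJ)/def2-SVP as the reference, ωB97X-D/def2-SVP//B3LYP-D3(BJ)/def2-SVP moves the barrier, counted from the reactant at its lowest located minimum, by no more than 1.0 kcal/mol, in electronic energy in the gas phase: the two values count as about the same.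

You have the shifts, so what are the barriers themselves, in the same order of levels? With the saddle point and the minima on both sides kept as optimised at B3LYP-D3(BJ)/def2-SVP, the barrier in electronic energy above the reactant at its lowest located minimum in the gas phase comes to 12.5 kcal/mol at B3LYP-D3(BJ)/def2-SVP, 10.8 kcal/mol at B3LYP-D3(BJ)/def2-TZVP, 12.0 kcal/mol at M06-2X/def2-TZVP, 11.6 kcal/mol at PBE0-D3(BJ)/def2-SVP and 11.5 kcal/mol at ωB97X-D/def2-SVP.

Now the two ends of the step, `C=C([CH-][N+]#Cc1ccccc1)C(F)(F)F` and `FC(F)(F)C1=CN=C(c2ccccc2)C1`. How far apart do they lie at each level? The calculation gives a reaction energy of -43.3 kcal/mol at B3LYP-D3(BJ)/def2-SVP in the gas phase, in electronic energy, between the reactant and the product, each at its lowest located minimum. Next comes a reaction energy of -43.0 kcal/mol at B3LYP-D3(BJ)/def2-TZVP//B3LYP-D3(BJ)/def2-SVP in the gas phase, in electronic energy, between the reactant and the product, each at its lowest located minimum. Then comes a reaction energy of -48.7 kcal/mol at M06-2X/def2-TZVP//B3LYP-D3(BJ)/def2-SVP in the gas phase, in electronic energy, between the reactant and the product, each at its lowest located minimum. Beside it stands a reaction energy of -50.1 kcal/mol at PBE0-D3(BJ)/def2-SVP//B3LYP-D3(BJ)/def2-SVP in the gas phase, in electronic energy, between the reactant and the product, each at its lowest located minimum. The closing value is a reaction energy of -51.9 kcal/mol at ωB97X-D/def2-SVP//B3LYP-D3(BJ)/def2-SVP in the gas phase, in electronic energy, between the reactant and the product, each at its lowest located minimum.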